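`CO[C:3]1=[N:8][C@H:7](c2ccncc2)[CH2:9]1`

A methoxy group sits on C3, and a pyridine ring sits on C7, joined through the ring carbon opposite its own nitrogen. C7 carries one hydrogen besides that ring, C9 carries two hydrogens and no other group, and N8 carries no substituent. The starting material is `COC1=N[C@H](c2ccncc2)C1`, a four-membered ring made of three carbons and one nitrogen, with one carbon-nitrogen double bond inside the ring. With the labels on, it reads `CO[C:3]1=[N:8][C@H:7](c2ccncc2)[CH2:9]1`. Going round the ring, C3 is joined to N8 by the double bond, N8 to C7, C7 to C9, and C9 back to C3. N8 stands between the carbon with the methoxy group and the carbon with the pyridine ring, and C9 closes the other side. C7 is a stereocentre as drawn.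

The whole change is `CO[C:3]1=[N:8][C@H:7](c2ccncc2)[CH2:9]1>>CO[C:3](/[N:8]=[CH:7]/c1ccncc1)=[CH2:9]`. C9-C7 breaks and the ring comes open. In the same step, C9-C3 rises to a double bond, N8-C7 rises to a double bond, and C3-N8 drops to a single bond. No atom is gained or lost, and the product `[CH2:9]=[C:3](/[N:8]=[CH:7]/c1ccncc1)OC` is an isomer of the starting material. It is an open chain that runs C9, C3, N8, C7. C9 ends up as a methylene end with its two hydrogens. The methoxy group stays on C3. The pyridine ring and the one hydrogen stay on C7, which is drawn in the (E) form and is no longer a stereocentre. N8 still stands between the two substituted carbons.

As drawn, this reaction is a four-electron ring opening of a 1-azetine; a card of that class is counted over 41 such reactions that we have computed ourselves, each with a path that joins its two ends; all of them are computed here along the path that forms the new carbon-nitrogen double bond in the (E) form, and start from a 2-methoxy-1-azetine with a group at position 4. A barrier counts from the minimum at the reactant end of the path; all energies are electronic, at ωB97M-V/def2-TZVP//B3LYP-D3(BJ)/def2-SVP in the gas phase. On the card the middle eight tenths of the barriers run from 27.7 kcal/mol to 38.9 kcal/mol, around a median of 34.8 kcal/mol. With each member left out in turn, the median of the others misses its barrier by 2.9 kcal/mol on the mean and comes within two kcal/mol for 54% of them. For this reaction the estimate, the median of the other members, is 34.8 kcal/mol. The barrier from the calculation itself is 35.3 kcal/mol. This barrier lies inside the span in which eight of ten of the card's barriers lie. At 0.5 kcal/mol too low, the estimate's miss is smaller than the card's mean error of 2.9 kcal/mol. At the saddle point, C9-C7 measures 2.12 Å to 2.17 Å in eight of ten of the card's reactions, 2.16 Å by the card's estimate and 2.17 Å in the calculation. As judged by how far its bonds have changed, the saddle point is central.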